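Start with the groups on and next to the reacting atoms, as drawn: `C[C:4](=O)[N:5](C)/[C:7](C)=[N:3]/C1CC1>>C[C:4](=O)[N:3](C1CC1)/[C:7](C)=[N:5]/C`. The step drawn here, read from left to right, is a 1,3-shift of an acyl group between the two nitrogens of an amidine.

What do you find on N5 in the reactant? Three neighbours: the acetyl carbon C4, a methyl group and C7. And on N3? Two neighbours: C7, joined by a double bond, and a cyclopropyl group, whose three-membered ring is attached through one of its carbons. How many atoms lie between the two nitrogens? One, C7, which also carries a methyl group and is single-bonded to N5. C4 carries a methyl group and a carbonyl oxygen, and its remaining bond runs to N5. Neither structure has a formal charge. Now count along the chain from C4: N5 is one bond away, and N3 is three bonds away, through N5 and C7.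

Which bonds change? Four of them. C4-N5 breaks and C4-N3 forms, so one bond is lost and one is new at the acetyl carbon. Between the nitrogens, N5-C7 rises to a double bond and C7-N3 drops to a single bond. What about the carbonyl oxygen, the methyl groups and the three-membered ring? You will find none of their bonds among these four.

And what is new in the product? N3 now bears the acetyl group, bonded through C4, beside its cyclopropyl group and its single bond to C7, while N5 bears its methyl group and a double bond to C7.

In this class one molecule passes through the saddle point; level, geometries and harmonic frequencies: B3LYP-D3(BJ)/def2-SVP, gas phase; both barriers count from the reactant at its lowest located minimum. Added here is the change in zero-point energy, the energy that a molecule's vibrations keep even at absolute zero. 31.0 kcal/mol in electronic energy, 29.2 kcal/mol with zero-point energy: a correction of -1.8 kcal/mol. Four in five of 59 counted reactions of the class show a correction from -2.0 kcal/mol to -1.4 kcal/mol, median -1.7 kcal/mol. A margin of 0.3 kcal/mol around the electronic barrier less 1.7 kcal/mol took in at least four in five of these reactions: keep it for a further reaction. 31.0 kcal/mol less 1.7 kcal/mol leaves 29.3 kcal/mol; computed: 29.2 kcal/mol; the gap, 0.1 kcal/mol, lies inside the margin.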